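At what point of its path does the saddle point of the step `CC(C)[C:9]([C:5](C)=[O:10])=[C:7]=[O:2].[CH:1]#[CH:3]>>CC(C)[c:9]1[c:5](C)[o:10][cH:1][cH:3][c:7]1=[O:2]` lie, and where does that place the step among the steps of its class?

Two bonds have to be made, O10-C1 and C7-C3, and no bond is drawn as breaking outright; the rest of the change lies in the orders of O10-C5, C5-C9, C9-C7 and C1-C3. The step drawn here, read from left to right, is a [4+2] cycloaddition of an alpha-oxoketene with an alkyne to a 4H-pyran-4-one.

The alpha-oxoketene is built around C9. C9 is joined by a double bond to C7, and C7 is joined by a double bond to O2; these three atoms make up the ketene unit. C9 is also joined by a single bond to C5, and C5 is joined by a double bond to O10, the ketone carbonyl. The reacting chain of this partner therefore runs O10, C5, C9, C7: four atoms, with the ketone oxygen at one end and the ketene carbon at the other. The alkyne is ethyne: C1 and C3 are joined by a triple bond, and each carries one hydrogen and nothing else.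

At the reacting atoms the substitution is as follows. C5 bears a methyl group. C9 bears an isopropyl group, attached through its methine carbon. C7 carries O2 and no other substituent. O10 has no group on it at all.

The product is a six-membered ring holding one oxygen. Going round it from O10 one meets C1, C3, C7, C9 and C5, and C5 is joined back to O10. Written with localised bonds, the product shows these changes: C1-C3 drops to a double bond, O10-C5 drops to a single bond, C5-C9 rises to a double bond, and C9-C7 drops to a single bond. O2 stays on C7 as the ring carbonyl oxygen. C1 and C3 keep their hydrogens and stand side by side in the ring between O10 and C7. The ring atom next to C7 on its other side, C9, keeps the isopropyl group, and the ring atom next to O10 on its other side, C5, keeps the methyl group.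

Energies are electronic, at B3LYP-D3(BJ)/def2-SVP in the gas phase, counted from the complex of the two partners; how far a bond has come means the share made of its change in Wiberg bond order between the path's two ends. The barrier comes to 21.6 kcal/mol, the reaction energy to -61.5 kcal/mol. At the saddle point O10-C1 measures 2.17 Å (bond order 0.20) and C7-C3 measures 2.08 Å (bond order 0.33). The 102 steps of its class, computed alike, have a median of 24% for how far the two forming bonds have come at the saddle point, and eight of ten lie between 15% and 27%; here it is 24% on the mean: this step lies inside that span. Cut in two at their median reaction energy, -58.8 kcal/mol, these steps part so: the more downhill half has its saddle points at a median of 21%, the other half at 26%: in this class the bonds have come less far at the saddle points of the more downhill steps; this step is of the more downhill half. Its class beside two others computed alike, in the order of their median reaction energies; each gives that median and the median of how far the bonds have come at the saddle points: this step's class, 102 steps: -58.8 kcal/mol, 24%; a four-centre beta-elimination of a 2-substituted ethylsilane, 33 steps: -6.3 kcal/mol, 54%; a 1,3-shift of a silyl group from nitrogen to oxygen, 75 steps: +4.7 kcal/mol, 50%. Over the steps of this step's class the bond in O10-C1's place is the further along at the saddle point in 0 of every 100, the one in C7-C3's place in 81; in 19 the two are level or no call can be made; for this step no call can be made. Eight of ten or more of the steps of this step's class keep within 9 points of its median; allow for as much on a next step of the class; less far the more downhill that next step is.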